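`CC[C:7]1=[C:9](Cl)[C:2](=[O:6])[C:3](=[O:4])[O:8]1`

An ethyl group sits on C7 and a chlorine on C9, and these two ring carbons are joined by a double bond. C2 carries the carbonyl oxygen O6, C3 carries the carbonyl oxygen O4, and O8 links C3 back to C7. The step as drawn is `CC[C:7]1=[C:9](Cl)[C:2](=[O:6])[C:3](=[O:4])[O:8]1>>CC[C:7]([C:9](Cl)=[C:2]=[O:6])=[O:8].[C-:3]#[O+:4]`.

The step drawn here, read from left to right, is a loss of carbon monoxide from a furan-2,3-dione to an alpha-oxoketene.

Which bonds have to change? O8-C3 and C3-C2 break, and C3 leaves with O4. In the open chain, O8-C7 rises to a double bond, C2-C9 rises to a double bond and C9-C7 drops to a single bond.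

What should such a change cost? The forecaster pictured one concerted ring opening with both bonds at C3 lengthening in a single motion. It reasoned that two sigma bonds to one carbon would have to go before ketene stabilization could be gained. On the balance of the step, the forecaster reasoned that these two sigma bonds would be traded for the carbon-oxygen triple bond plus ketene and acyl pi bonds. It expected the electronic energy of the products to end uphill of the reactant.

How high is the barrier, then? The level is ωB97M-V/def2-TZVP//B3LYP-D3(BJ)/def2-SVP in the gas phase and the energies are given in electronic energy, unless something else is named; a barrier is counted from the reactant at its lowest located minimum. The calculation arrives at a barrier of 31.0 kcal/mol in electronic energy above the reactant at its lowest located minimum at ωB97M-V/def2-TZVP//B3LYP-D3(BJ)/def2-SVP in the gas phase. The blind forecast of 36.0 kcal/mol for the barrier in electronic energy above the reactant at its lowest located minimum at ωB97M-V/def2-TZVP//B3LYP-D3(BJ)/def2-SVP in the gas phase lies 5.0 kcal/mol over the calculated value.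

Does that number depend on the kind of energy? Zero-point energy is the vibrational energy that a molecule keeps even in its lowest state. With it included, the saddle point stands at a barrier of 28.3 kcal/mol in electronic energy with zero-point energy above the reactant at its lowest located minimum at ωB97M-V/def2-TZVP//B3LYP-D3(BJ)/def2-SVP in the gas phase. The enthalpy counterpart is a barrier of 29.0 kcal/mol in enthalpy above the reactant at its lowest located minimum at ωB97M-V/def2-TZVP//B3LYP-D3(BJ)/def2-SVP in the gas phase. Free energy brings a barrier of 27.4 kcal/mol in free energy (harmonic, 1 atm) above the reactant at its lowest located minimum at ωB97M-V/def2-TZVP//B3LYP-D3(BJ)/def2-SVP in the gas phase. With the low modes treated apart, the entry becomes a barrier of 27.6 kcal/mol in free energy (low modes after Grimme, 1 atm) above the reactant at its lowest located minimum at ωB97M-V/def2-TZVP//B3LYP-D3(BJ)/def2-SVP in the gas phase. The other standard state has a barrier of 27.4 kcal/mol in free energy (harmonic, 1 M) above the reactant at its lowest located minimum at ωB97M-V/def2-TZVP//B3LYP-D3(BJ)/def2-SVP in the gas phase. For the low-mode treatment, that state has a barrier of 27.6 kcal/mol in free energy (low modes after Grimme, 1 M) above the reactant at its lowest located minimum at ωB97M-V/def2-TZVP//B3LYP-D3(BJ)/def2-SVP in the gas phase.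

What happens on the same geometries with other methods? The barrier in electronic energy above the reactant at its lowest located minimum in the gas phase, always with the saddle point and the minima on both sides as optimised at B3LYP-D3(BJ)/def2-SVP, comes to 30.9 kcal/mol at B3LYP-D3(BJ)/def2-SVP, 31.4 kcal/mol at B3LYP/6-31G(d), 28.0 kcal/mol at B3LYP-D3(BJ)/def2-TZVP, 33.5 kcal/mol at ωB97X-D/def2-TZVP and 31.0 kcal/mol at ωB97M-V/def2-TZVP. Going through them in turn, set against B3LYP-D3(BJ)/def2-SVP, B3LYP/6-31G(d)//B3LYP-D3(BJ)/def2-SVP moves the barrier, counted from the reactant at its lowest located minimum, by 0.5 kcal/mol, which counts as about the same, both in electronic energy in the gas phase. Next, set against B3LYP-D3(BJ)/def2-SVP, B3LYP-D3(BJ)/def2-TZVP//B3LYP-D3(BJ)/def2-SVP lowers the barrier, counted from the reactant at its lowest located minimum, by 2.9 kcal/mol, both in electronic energy in the gas phase. Then, set against B3LYP-D3(BJ)/def2-SVP, ωB97X-D/def2-TZVP//B3LYP-D3(BJ)/def2-SVP raises the barrier, counted from the reactant at its lowest located minimum, by 2.6 kcal/mol, both in electronic energy in the gas phase.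

And a continuum around the molecule? Going from the gas phase to a conductor-like polarizable continuum model of toluene at B3LYP-D3(BJ)/def2-SVP, in electronic energy, raises the barrier, counted from the reactant at its lowest located minimum, by 1.9 kcal/mol. In the same way, going from the gas phase to the SMD (solvation model based on density) continuum model of toluene at B3LYP-D3(BJ)/def2-SVP, in electronic energy, raises the barrier, counted from the reactant at its lowest located minimum, by 3.1 kcal/mol. The polar medium comes next: going from the gas phase to a conductor-like polarizable continuum model of acetonitrile at B3LYP-D3(BJ)/def2-SVP, in electronic energy, raises the barrier, counted from the reactant at its lowest located minimum, by 3.6 kcal/mol. Likewise, going from the gas phase to the SMD (solvation model based on density) continuum model of acetonitrile at B3LYP-D3(BJ)/def2-SVP, in electronic energy, raises the barrier, counted from the reactant at its lowest located minimum, by 5.1 kcal/mol.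

Where does the step lead? The path ends with a reaction energy in electronic energy between the minima at the two ends of the path at ωB97M-V/def2-TZVP//B3LYP-D3(BJ)/def2-SVP in the gas phase that comes to 17.2 kcal/mol. The geometry's own method has a reaction energy in electronic energy between the minima at the two ends of the path at B3LYP-D3(BJ)/def2-SVP in the gas phase that comes to 22.7 kcal/mol. The separated fragments give a reaction energy in electronic energy between the separate, relaxed molecules of the two sides at ωB97M-V/def2-TZVP//B3LYP-D3(BJ)/def2-SVP in the gas phase that comes to 18.3 kcal/mol. The blind forecast of 8.0 kcal/mol for the reaction energy in electronic energy between the separate, relaxed molecules of the two sides at ωB97M-V/def2-TZVP//B3LYP-D3(BJ)/def2-SVP in the gas phase lies 10.3 kcal/mol under the calculated value.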